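What sits on the reacting atoms can be read straight off the drawing: `C/[N+:7]([CH2-:9])=[CH:5]/C#N.FC(F)(F)[CH:6]=[CH2:2]>>C[N:7]1[CH2:9][C@@H:6](C(F)(F)F)[CH2:2][C@H:5]1C#N`. As drawn, from left to right, this step is a 1,3-dipolar cycloaddition of an azomethine ylide to an alkene.

Start with the ylide. Its three-atom core runs C9, N7, C5. C9 is a bare methylene end, carrying two hydrogens and the formal negative charge. N7, in the middle, carries the formal positive charge and a methyl group, and that methyl group stays a spectator in the drawn bond changes. C5, joined to N7 by a double bond, carries one hydrogen and a cyano group. The cyano group stands directly on a reacting atom, and its carbon stays bonded to C5 from left to right.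

The alkene has its double bond between C2 and C6. C2 is the unsubstituted end, with two hydrogens. C6 carries one hydrogen and a trifluoromethyl group, whose three fluorines sit one atom away from the reacting carbon.

Each end of the ylide meets one end of the alkene. A new bond C5-C2 forms, joining the cyano-bearing carbon to the unsubstituted alkene end. A new bond C9-C6 forms, joining the methylene end of the ylide to the carbon with the trifluoromethyl group. In the same step C2-C6 and C5-N7 each drop to a single bond.

What is new in the product is a five-membered ring of one nitrogen and four carbons, a pyrrolidine. The ring nitrogen is neutral as drawn and keeps its methyl group. The cyano group and the trifluoromethyl group stand on ring carbons with C2 between them, and these two carbons are stereocentres, each drawn with a defined configuration.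

The geometries come from B3LYP-D3(BJ)/def2-SVP; the barriers, electronic energies in the gas phase, count from the complex of the two partners. The transition state computed for this step is the exo one. From the separated molecules this step's barrier at B3LYP/def2-SVP reads 4.8 kcal/mol; they first bind to a complex 2.0 kcal/mol below them, and from that complex the barriers here are counted. Keep basis-set superposition in mind: with a double-zeta basis, partners that sit close use each other's basis functions, so the complex and the saddle point both come out a few kcal/mol too low relative to the separated molecules. Between B3LYP/def2-SVP and B3LYP-D3(BJ)/def2-SVP this step's barrier moves by -2.8 kcal/mol: from 6.8 kcal/mol to 4.0 kcal/mol. Over 308 steps of the class, computed alike, that change has a median of -2.1 kcal/mol; its middle eight tenths run from -3.2 kcal/mol to -1.3 kcal/mol: this step lies inside that span. For a next step of this class computed alike: add the class's median to the barrier at B3LYP/def2-SVP and allow for 1.1 kcal/mol: in eight of ten or more of these steps the sum lay that near the barrier at B3LYP-D3(BJ)/def2-SVP. This step's own sum, 4.7 kcal/mol, misses its barrier at B3LYP-D3(BJ)/def2-SVP by 0.7 kcal/mol: within the allowance; without the median added the miss is 2.8 kcal/mol; this step is one of the 308 steps counted.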